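`C[c:3]1o[c:8](C)[cH:2][cH:5]1.c1coc(C[CH:7]=[O:4])n1`

Each member joins the furan `C[c:3]1[cH:5][cH:2][c:8](C)o1`, with a methyl group on each of its reacting carbons C3 and C8, to an aldehyde through the carbonyl carbon C7 and the carbonyl oxygen O4. The oxazol-2-yl member is drawn as `C[c:3]1o[c:8](C)[cH:2][cH:5]1.c1coc(C[CH:7]=[O:4])n1>>C[C@:3]12O[C@:8](C)([CH:2]=[CH:5]1)[O:4][C@H:7]2Cc1ncco1`, and the methoxymethyl member as `C[c:3]1o[c:8](C)[cH:2][cH:5]1.COCC[CH:7]=[O:4]>>COCC[C@@H:7]1[C@:3]2(C)O[C@@:8](C)([CH:2]=[CH:5]2)[O:4]1`. Two bonds form, C3-C7 and C8-O4. In both members the transition state is exo, and the reacting atoms form a ring of six atoms. The one change sits next to C7: the methylene group bound to that carbon carries an oxazol-2-yl ring in one member and a methoxymethyl group in the other.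

The forecaster reasoned that electron density would flow from the furan toward the aldehyde, and that a group making C7 more electrophilic should ease the step. The ether oxygen of the methoxymethyl group would pull only weakly through two saturated carbons. The oxazol-2-yl ring should withdraw electrons through a single methylene, and it might also make a small stabilizing contact with the furan. The forecaster concluded that the oxazol-2-yl member would have the lower barrier, and it guessed how wide the gap would be.

Unless the sentence names something else, read every energy as electronic energy at ωB97M-V/def2-TZVP on geometries from B3LYP-D3(BJ)/def2-SVP in the gas phase and every barrier as measured from the separated molecules. The blind forecast that the oxazol-2-yl member would have the lower barrier holds: the barrier in electronic energy above the separated molecules at ωB97M-V/def2-TZVP//B3LYP-D3(BJ)/def2-SVP in the gas phase for the methoxymethyl member, 23.8 kcal/mol, is higher than that for the oxazol-2-yl member, 20.7 kcal/mol. For the size of the gap, the blind forecast of 1.5 kcal/mol for the gap by which the oxazol-2-yl member would lie below the other, both barriers taken in electronic energy above the separated molecules at ωB97M-V/def2-TZVP//B3LYP-D3(BJ)/def2-SVP in the gas phase, came out 1.6 kcal/mol too small, which counts as a hit. In the calculation, the barrier in electronic energy above the separated molecules at ωB97M-V/def2-TZVP//B3LYP-D3(BJ)/def2-SVP in the gas phase of the oxazol-2-yl member lies 3.1 kcal/mol below that of the methoxymethyl member.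

C7 bears the changed methylene group, and C3-C7 is the bond to ask about, then C8-O4. The bond orders are of Wiberg's kind, in the IAO basis, at B3LYP-D3(BJ)/def2-SVP. At the transition state of the oxazol-2-yl member, C8-O4 is less advanced than C3-C7, and at the transition state of the methoxymethyl member, C3-C7 is further along than C8-O4. Set side by side, the two members are about the same in the C3-C7 distance, the C8-O4 distance, the mean share of their change in bond order that the two forming bonds have made and the synchronicity, all at the transition state. As for the position along the path, the transition state is central in both members. Where the step ends, the reaction energy in electronic energy between the separate, relaxed molecules of the two sides at ωB97M-V/def2-TZVP//B3LYP-D3(BJ)/def2-SVP in the gas phase for the methoxymethyl member, -2.0 kcal/mol, is higher than that for the oxazol-2-yl member, -3.9 kcal/mol. The barrier in electronic energy above the separated molecules at B3LYP-D3(BJ)/def2-SVP in the gas phase for the methoxymethyl member, 22.6 kcal/mol, is higher than that for the oxazol-2-yl member, 19.1 kcal/mol.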